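`FC(F)(F)[C:8]#[N+:9][S-:4].c1coc([CH:3]=[O:6])n1`

C8-O6 and S4-C3 are the two bonds to be made in `FC(F)(F)[C:8]#[N+:9][S-:4].c1coc([CH:3]=[O:6])n1>>FC(F)(F)[C:8]1=[N:9][S:4][C@@H:3](c2ncco2)[O:6]1`, and both form in the same step. O6-C3, the carbonyl of the aldehyde `O=Cc1ncco1`, drops to a single bond. C8-N9, a triple bond as drawn in the partner, ends as the double bond of the new ring. In that partner the atoms run C8, N9, S4 in a chain, with the formal positive charge on N9 and the formal negative charge on S4.

The pair differs at one place, the group on C8: trifluoromethyl in `FC(F)(F)[C:8]#[N+:9][S-:4]`, hydrogen in `[CH:8]#[N+:9][S-:4]`. The group stands directly on an atom that gains a bond, and two bonds away from S4, the other atom that gains one. What does this single change do to the barrier? Does the transition state differ at the bond forming on C8, at the bond forming on S4, or at both?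

For the energies, energies are given in electronic energy at ωB97M-V/def2-TZVP//B3LYP-D3(BJ)/def2-SVP in the gas phase and a barrier is counted from the separated molecules, unless something else is named. In the calculation, from the hydrogen member to the trifluoromethyl member the barrier in electronic energy above the separated molecules at ωB97M-V/def2-TZVP//B3LYP-D3(BJ)/def2-SVP in the gas phase goes down by 1.7 kcal/mol, from 4.5 kcal/mol to 2.8 kcal/mol.

Now the transition states, where by bond order is meant the Wiberg bond order in the IAO basis, at B3LYP-D3(BJ)/def2-SVP. The bond to ask about at the outset is C8-O6, on the carbon that carries the group. The saddle point of the trifluoromethyl member shows C8-O6 at 1.92 Å and S4-C3 at 2.76 Å at the transition state of the trifluoromethyl member, and that of the hydrogen member shows C8-O6 at 1.93 Å and S4-C3 at 2.68 Å at the transition state of the hydrogen member. Set side by side, the two members are about the same in the C8-O6 distance, the mean share of their change in bond order that the two forming bonds have made and the synchronicity, all at the transition state. The bond still to compare is S4-C3, at the other end of the partner. In the computed structures, S4-C3 at the transition state of the hydrogen member, 2.68 Å, is shorter than that bond at the transition state of the trifluoromethyl member, 2.76 Å.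

Within each member, how do the two new bonds stand to one another? S4-C3 and C8-O6 are about equally far along at the transition state of the hydrogen member, and at the transition state of the trifluoromethyl member, C8-O6 and S4-C3 are about equally far along. As for the place on the path, the transition state is early in both members.

Where does the step end, once the ring of `FC(F)(F)C1=NS[C@@H](c2ncco2)O1` has closed? In the calculation, the reaction energy in electronic energy between the separate, relaxed molecules of the two sides at ωB97M-V/def2-TZVP//B3LYP-D3(BJ)/def2-SVP in the gas phase for the hydrogen member, -41.9 kcal/mol, is higher than that for the trifluoromethyl member, -47.1 kcal/mol. Beside these figures stands a second pair of barriers, and there the barrier in electronic energy above the separated molecules at B3LYP-D3(BJ)/def2-SVP in the gas phase for the trifluoromethyl member, -0.2 kcal/mol, is lower than that for the hydrogen member, 1.4 kcal/mol.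

Which distance at the transition state goes along with the barrier in this pair?

In this pair the lower barrier in electronic energy above the separated molecules at ωB97M-V/def2-TZVP//B3LYP-D3(BJ)/def2-SVP in the gas phase goes with the longer S4-C3 distance at the transition state.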